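`COC(=O)[C:2]1=[C:7](c2cccc(Cl)c2)[N:6](C)[C:10](=[O:5])[C:9]1=[O:4]`

What does this ring lose, and how do I read the reaction energy of the step?

Start with the groups on the ring as drawn: the ester group stands on C2, a meta-chlorophenyl group on C7, a methyl group on N6, and carbonyl oxygens on C9 and C10. The step, with its atoms labelled, is `COC(=O)[C:2]1=[C:7](c2cccc(Cl)c2)[N:6](C)[C:10](=[O:5])[C:9]1=[O:4]>>COC(=O)[C:2](/[C:7](c1cccc(Cl)c1)=[N:6]/C)=[C:9]=[O:4].[C-:10]#[O+:5]`. As drawn, from left to right, this step is a loss of carbon monoxide from a pyrrole-2,3-dione to an imidoylketene.

On the left stands one molecule, a five-membered ring of four carbons and one nitrogen. On the right stand two molecules: the imidoylketene `C/[N:6]=[C:7](/[C:2](=[C:9]=[O:4])C(=O)OC)c1cccc(Cl)c1` and carbon monoxide `[C-:10]#[O+:5]`. The bonds N6-C10 and C10-C9 break, and these two cuts free C10 from the ring with O5 as its one remaining partner. As drawn, C10-O5 is a double bond in the ring and a triple bond in carbon monoxide, with a formal negative charge on C10 and a formal positive charge on O5. The product side is an open chain that runs N6, C7, C2, C9, with N6 and C9 no longer linked through C10. No new connection between atoms appears; what is new lies in bonds between atoms already joined. N6-C7 rises to a double bond, and this is the imine part of the chain, with the methyl group on its nitrogen. C2-C7 drops to a single bond. C9-C2 rises to a double bond, and C2, C9 and O4 make up the ketene unit.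

The class is one in which one molecule becomes two; the level is B3LYP-D3(BJ)/def2-SVP in the gas phase, for geometries and harmonic frequencies too; each reaction energy is the difference between the separate, relaxed molecules of the two sides: what the product side has, less what the reactant side has; free energies are for ideal gases at 298.15 K, each species at 1 atm. In electronic energy the reaction energy is 39.6 kcal/mol, in free energy 23.2 kcal/mol: this step's correction comes to -16.4 kcal/mol. The entropy term alone comes to -13.3 kcal/mol: two molecules move and turn freely where one did, and what was vibration is now free motion; beside the entropy term stands -3.1 kcal/mol of zero-point energy and thermal enthalpy. Over all 8,144 computed steps in which one molecule becomes two, whatever their class, none larger than 24 non-hydrogen atoms, the corrections have their median at -15.1 kcal/mol; -17.1 kcal/mol to -13.3 kcal/mol holds four in five; for a similar step of a class not counted here: take 15.1 kcal/mol off its electronic reaction energy; margin 2.0 kcal/mol. The margin is too narrow for some kinds of splitting, though, which take off about 18 kcal/mol. For the 226 steps counted in this class alone the correction has a median of -16.5 kcal/mol and spans -17.0 kcal/mol to -15.8 kcal/mol in four cases of five; this step's own correction lies inside that range. With the class known, take 16.5 kcal/mol off a further step's electronic reaction energy to get the one in free energy, with a margin of 0.7 kcal/mol (how far that range reaches from its median); a margin here is on the correction alone, not on the reaction energy's own accuracy. This step by the coarser rule: 24.5 kcal/mol, against 23.2 kcal/mol from the calculation, a gap of 1.3 kcal/mol, inside that rule's margin of 2.0 kcal/mol. By the class's rule the estimate is 39.6 kcal/mol less 16.5 kcal/mol, or 23.1 kcal/mol: a gap of 0.1 kcal/mol to the computed 23.2 kcal/mol, inside that rule's margin of 0.7 kcal/mol; of the two the class's rule lands nearer. This step's electronic reaction energy is better taken from ωB97M-V/def2-TZVP, which on the same geometries gives +28.6 kcal/mol.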